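Take the drawing and read what sits on the reacting atoms: `C[BH-:3](C)[N+:8](C1CC1)=[CH2:4]>>C[B:3](C)[N:8](C1CC1)[CH3:4]`. Boron B3 carries two methyl groups, nitrogen N8 carries a cyclopropyl group, and C4 is a methylene end. The step drawn here, read from left to right, is a hydride shift from boron to carbon in the Lewis adduct of a borane and an imine. The step starts from the Lewis adduct of the borane and the imine, and the B-N bond stays; the saddle point and the path are computed here for that adduct alone, in the gas phase. What is the molecule on the left? You have one adduct with two formal charges: negative on B3, which has four bonds, among them B3-H3, and positive on N8, which has a double bond to C4. What is the molecule on the right? You have a neutral molecule, with three bonds at B3 and three at N8. Which bond is new? H3-C4 forms. C4 now bears three hydrogens, and the methylene end of the left side has become a methyl group on N8. Which bond is gone? B3-H3 breaks. And the link between C4 and N8? C4-N8 drops to a single bond. By reaction energy is meant the difference between the reactant and the product, each at its lowest located minimum; one set of geometries, optimised at B3LYP-D3(BJ)/def2-SVP, serves both levels; the energies are electronic, in the gas phase. This step's reaction energy reads -36.4 kcal/mol at B3LYP-D3(BJ)/def2-SVP and -35.0 kcal/mol at B3LYP-D3(BJ)/def2-TZVP; the shift is +1.4 kcal/mol. In this class, with 90 steps counted, the median shift is +1.3 kcal/mol and eight of ten fall between +0.9 kcal/mol and +1.6 kcal/mol; this step is among those counted and lies inside that span. For a further step of this class, the estimate of the reaction energy at B3LYP-D3(BJ)/def2-TZVP is the value at B3LYP-D3(BJ)/def2-SVP plus 1.3 kcal/mol, allowing 0.4 kcal/mol (how far that span reaches from its median); the margin tells how well the one level can stand in for the other in this class, not how accurate either is. Applied to this step, the rule turns -36.4 kcal/mol into -35.1 kcal/mol (plus 1.3 kcal/mol), against -35.0 kcal/mol at B3LYP-D3(BJ)/def2-TZVP, 0.1 kcal/mol away, inside the margin.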